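`C[CH:3]([CH3:7])[S@@:4](C)=[N:2]C(=O)c1cccnc1`

Study notes on a sulfilimine step. S4 carries a methyl group, the isopropyl group through C3, and a double bond to N2. N2 bears a carbonyl group, and that carbonyl carbon is attached to a pyridine ring. C3 carries a methyl group and C7, and C7 is the methyl end that holds H7. The whole step as drawn is `C[CH:3]([CH3:7])[S@@:4](C)=[N:2]C(=O)c1cccnc1>>C[CH:3]=[CH2:7].C[S:4][NH:2]C(=O)c1cccnc1`. As drawn, from left to right, this step is a syn elimination of a sulfilimine over five centres, the nitrogen taking the beta hydrogen, giving an alkene and a sulfenamide. Reading the two sides against each other: H7-C7 breaks, H7-N2 forms, C3-S4 breaks, S4-N2 drops to a single bond, and C7-C3 rises to a double bond. On the product side S4 keeps its methyl group, N2 keeps its carbonyl group, and the two atoms stay joined.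

What should this cost? The forecaster reasoned that the carbonyl group on N2 would make that nitrogen less basic and raise the cost of taking the proton. It reasoned that the same group would help carry the negative charge building on the sulfur-nitrogen fragment. The forecaster thought that stretching the carbon-sulfur and carbon-hydrogen bonds at once would be costly. It thought that a weak sulfur-nitrogen bond and a good proton acceptor in the nitrogen would keep the barrier down.

For the balance of the step, the forecaster judged that the carbon-sulfur and carbon-hydrogen bonds lost would be about repaid by the nitrogen-hydrogen bond and the carbon-carbon pi bond gained. It reasoned that relief of charge separation would offset the loss in the sulfur-nitrogen bond. It expected the step to end close to level, slightly uphill.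

Now the calculation. Unless something else is named, an energy here is an electronic energy at ωB97M-V/def2-TZVP on geometries from B3LYP-D3(BJ)/def2-SVP in the gas phase and a barrier is counted from the reactant at its lowest located minimum. The saddle point stands at a 34.2 kcal/mol barrier above the reactant at its lowest located minimum, in electronic energy at ωB97M-V/def2-TZVP//B3LYP-D3(BJ)/def2-SVP in the gas phase. The blind forecast of 26.0 kcal/mol for the barrier in electronic energy above the reactant at its lowest located minimum at ωB97M-V/def2-TZVP//B3LYP-D3(BJ)/def2-SVP in the gas phase proved 8.2 kcal/mol too low.

Next, the kinds of energy. Starting from that bare figure, the same saddle point comes to a 30.4 kcal/mol barrier above the reactant at its lowest located minimum, in electronic energy with zero-point energy at ωB97M-V/def2-TZVP//B3LYP-D3(BJ)/def2-SVP in the gas phase. Enthalpy comes next, with a 30.3 kcal/mol barrier above the reactant at its lowest located minimum, in enthalpy at ωB97M-V/def2-TZVP//B3LYP-D3(BJ)/def2-SVP in the gas phase. Free energy then enters with a 30.5 kcal/mol barrier above the reactant at its lowest located minimum, in free energy (harmonic, 1 atm) at ωB97M-V/def2-TZVP//B3LYP-D3(BJ)/def2-SVP in the gas phase. The treatment of the low modes brings a 30.5 kcal/mol barrier above the reactant at its lowest located minimum, in free energy (low modes after Grimme, 1 atm) at ωB97M-V/def2-TZVP//B3LYP-D3(BJ)/def2-SVP in the gas phase. A standard state fixes the concentration of each dissolved species at which its free energy is quoted. Under that convention the calculation has a 30.5 kcal/mol barrier above the reactant at its lowest located minimum, in free energy (harmonic, 1 M) at ωB97M-V/def2-TZVP//B3LYP-D3(BJ)/def2-SVP in the gas phase. The low-mode version stands at a 30.5 kcal/mol barrier above the reactant at its lowest located minimum, in free energy (low modes after Grimme, 1 M) at ωB97M-V/def2-TZVP//B3LYP-D3(BJ)/def2-SVP in the gas phase.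

Now the level of theory. With the saddle point and the minima on both sides kept as optimised at B3LYP-D3(BJ)/def2-SVP, the barrier in electronic energy above the reactant at its lowest located minimum in the gas phase comes to 23.5 kcal/mol at B3LYP-D3(BJ)/def2-SVP, 30.2 kcal/mol at M06-2X/6-311+G(d,p), 29.9 kcal/mol at ωB97X-D/6-311+G(d,p), 28.2 kcal/mol at ωB97X-D/def2-SVP and 34.2 kcal/mol at ωB97M-V/def2-TZVP. Taking the shifts one by one, with B3LYP-D3(BJ)/def2-SVP as the reference, M06-2X/6-311+G(d,p)//B3LYP-D3(BJ)/def2-SVP gives a barrier, counted from the reactant at its lowest located minimum, that is 6.7 kcal/mol higher, in electronic energy in the gas phase. Likewise, with B3LYP-D3(BJ)/def2-SVP as the reference, ωB97X-D/6-311+G(d,p)//B3LYP-D3(BJ)/def2-SVP gives a barrier, counted from the reactant at its lowest located minimum, that is 6.4 kcal/mol higher, in electronic energy in the gas phase. Third of the three, with B3LYP-D3(BJ)/def2-SVP as the reference, ωB97X-D/def2-SVP//B3LYP-D3(BJ)/def2-SVP gives a barrier, counted from the reactant at its lowest located minimum, that is 4.7 kcal/mol higher, in electronic energy in the gas phase.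

Where does the step lead? The path ends with a reaction energy of -0.7 kcal/mol between the minima at the two ends of the path, in electronic energy at ωB97M-V/def2-TZVP//B3LYP-D3(BJ)/def2-SVP in the gas phase. The step shows a reaction energy of -6.8 kcal/mol between the minima at the two ends of the path, in electronic energy at B3LYP-D3(BJ)/def2-SVP in the gas phase. The calculation also has a reaction energy of 5.2 kcal/mol between the separate, relaxed molecules of the two sides, in electronic energy at ωB97M-V/def2-TZVP//B3LYP-D3(BJ)/def2-SVP in the gas phase. The blind forecast of 2.0 kcal/mol for the reaction energy in electronic energy between the separate, relaxed molecules of the two sides at ωB97M-V/def2-TZVP//B3LYP-D3(BJ)/def2-SVP in the gas phase proved 3.2 kcal/mol too low.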